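`C1CC1[N+:5](=[CH2:2])[O-:8].C1C[CH:1]=[CH:9]O1`

What does exchanging the cyclopropyl group on N5 for an allyl group do to the barrier and the transition state of this ring closure?

Both reactions use the same alkene, `[CH:1]1=[CH:9]OCC1`, and the same dipole core, in which C2 is doubly bonded to N5 and N5 carries O8. In the alkene, C9 is the carbon bonded to the ring oxygen, and C1 is the other alkene carbon. Both reactions form the same two bonds, C2-C9 and O8-C1, in the same step, as drawn here for the cyclopropyl member: `C1CC1[N+:5](=[CH2:2])[O-:8].C1C[CH:1]=[CH:9]O1>>C1C[C@H:1]2[O:8][N:5](C3CC3)[CH2:2][C@H:9]2O1`. C2-N5 drops to a single bond, and C9-C1 drops to a single bond. The new ring holds five atoms: C2, C9, C1, O8 and N5.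

The cyclopropyl member starts from `[CH2:2]=[N+:5]([O-:8])C1CC1`, the allyl member from `C=CC[N+:5](=[CH2:2])[O-:8]`. The group differs on N5 and nowhere else. N5 is the middle atom of the dipole and stands at neither end of a new bond, yet it is joined directly to C2 and to O8, the two dipole atoms that each take one. The varied group therefore sits on the atom next to both.

Three questions are open. How high is the barrier in each member? Does the change reach C2-C9 and O8-C1 alike at the transition state? Where does each step end?

For the energies, the level is ωB97M-V/def2-TZVP//B3LYP-D3(BJ)/def2-SVP in the gas phase, the energies are given in electronic energy and a barrier is counted from the separated molecules, unless something else is named. From the cyclopropyl member to the allyl member the barrier in electronic energy above the separated molecules at ωB97M-V/def2-TZVP//B3LYP-D3(BJ)/def2-SVP in the gas phase goes down by 1.6 kcal/mol, from 15.2 kcal/mol to 13.6 kcal/mol.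

Now the transition states. The charges are IAO charges and the bond orders are of Wiberg's kind, in the IAO basis, at B3LYP-D3(BJ)/def2-SVP. On the position along the path, the transition state is early in both members.

The bond to ask about next is C2-C9, the new bond at the carbon end of the dipole. How long is it in each member? In the optimised structures, C2-C9 at the transition state of the cyclopropyl member, 2.12 Å, is shorter than that bond at the transition state of the allyl member, 2.17 Å.

The other end of the dipole is O8, and its new bond is O8-C1. What does the change do there, and to the charges on the four atoms at the ends of the new bonds? The two members are about the same in the O8-C1 distance, the charge on C2, the charge on O8, the charge on C9 and the charge on C1, all at the transition state.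

What remains is where each ring closure ends. The products are `C1C[C@H:1]2[O:8][N:5](C3CC3)[CH2:2][C@H:9]2O1` and `C=CC[N:5]1[CH2:2][C@H:9]2OCC[C@H:1]2[O:8]1`, in which the alkene's ring, five atoms as drawn, shares C9-C1 with the new ring. The cyclopropyl ring and the allyl double bond stand unchanged in these products. For the cyclopropyl product the calculation has a reaction energy for the cyclopropyl member of -37.0 kcal/mol in electronic energy between the separate, relaxed molecules of the two sides at ωB97M-V/def2-TZVP//B3LYP-D3(BJ)/def2-SVP in the gas phase. The allyl product comes to a reaction energy for the allyl member of -38.0 kcal/mol in electronic energy between the separate, relaxed molecules of the two sides at ωB97M-V/def2-TZVP//B3LYP-D3(BJ)/def2-SVP in the gas phase.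

Finally, one further pair of barriers belongs beside the first: the barrier in electronic energy above the separated molecules at B3LYP-D3(BJ)/def2-SVP in the gas phase for the cyclopropyl member, 9.8 kcal/mol, is higher than that for the allyl member, 8.2 kcal/mol.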